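In the drawn reaction `C[CH:7]=[C:1]=O.C1COC([CH:8]=[O:2])O1>>C[C@@H:7]1[C:1](=O)[O:2][C@@H:8]1C1OCCO1`, a methyl group and a hydrogen stand on C7, the outer carbon of the ketene's carbon-carbon double bond, and C1 is the ketene's carbonyl carbon. A hydrogen and a cyclic acetal stand on C8, the aldehyde carbon, and O2 is the aldehyde oxygen. The acetal is a five-membered ring of three carbons and two oxygens, attached through the carbon between those two oxygens. The step drawn here, read from left to right, is a [2+2] cycloaddition of a ketene with a carbonyl compound to a beta-lactone. The left side holds two molecules: `C[CH:7]=[C:1]=O`, a ketene bearing one methyl group, and `[O:2]=[CH:8]C1OCCO1`, an aldehyde bearing the cyclic acetal. The right side holds one molecule, the beta-lactone `C[C@@H:7]1[C:1](=O)[O:2][C@@H:8]1C1OCCO1`. Two bonds form. The new bond C7-C8 joins the methyl-bearing carbon of the ketene to the aldehyde carbon, and the new bond C1-O2 joins the ketene's carbonyl carbon to the aldehyde oxygen. C7-C1 drops to a single bond, and C8-O2 drops to a single bond. The lactone ring of the product has four atoms. C7 and C8 are stereocentres in the product, and the drawing gives each a defined configuration. The geometries, the harmonic frequencies and the energies all come from one level, B3LYP-D3(BJ)/def2-SVP in the gas phase; the class is one in which two molecules become one; the two reaction energies told here are taken between the separate, relaxed molecules of the two sides, as the product side's energy less the reactant side's; 298.15 K, every species an ideal gas at 1 atm. For this step the calculation gives a reaction energy of -39.3 kcal/mol in electronic energy and of -20.2 kcal/mol in free energy: its correction is +19.1 kcal/mol. By itself the entropy term is +15.3 kcal/mol: of two molecules' translation and rotation only one molecule's is left in the product; the rest of the correction, +3.8 kcal/mol, is zero-point energy and thermal enthalpy. For the 22,021 computed steps of whatever class in which two molecules become one, the largest with 28 non-hydrogen atoms, the corrections have their median at +18.1 kcal/mol; +16.1 kcal/mol to +19.7 kcal/mol holds four in five; so a step of no known class is estimated by its electronic reaction energy plus 18.1 kcal/mol, with 2.0 kcal/mol as the margin. That count is mostly of cycloadditions, though, and a whole class of any kind can lie outside its margin, often at about 15 kcal/mol. +18.2 kcal/mol is the median correction of 383 counted steps of this one class; four in five of them lie from +17.1 kcal/mol to +19.0 kcal/mol; this step's own correction lies over that range. On a further step of the class the estimate of the reaction energy in free energy is its electronic reaction energy plus 18.2 kcal/mol, give or take 1.1 kcal/mol, that range's farthest reach from its median; both margins are on the correction between the two kinds of energy, neither on the level's own error. The coarser rule, worked on this step, gives -21.2 kcal/mol where the calculation has -20.2 kcal/mol: 1.0 kcal/mol apart, inside the coarser rule's margin of 2.0 kcal/mol. The class's rule, worked likewise: -39.3 kcal/mol plus 18.2 kcal/mol gives -21.1 kcal/mol, 0.9 kcal/mol from the computed -20.2 kcal/mol, inside the class's margin of 1.1 kcal/mol; of the two the class's rule lands nearer; since the class's margin is the longer side of the class's range, a step beyond the end nearer the median can still lie inside that margin.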